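`C[Si](C)(C)[C@@H:2]1[C:3](=O)[CH:8]=[C:1]1C(F)(F)F>>C[Si](C)(C)/[CH:2]=[C:1](\C(F)(F)F)[CH:8]=[C:3]=O`

`O=[C:3]1[CH:8]=[C:1](C(F)(F)F)[C@@H:2]1Cl>>O=[C:3]=[CH:8]/[C:1](C(F)(F)F)=[CH:2]/Cl`

Read from left to right, both reactions drawn here are of one class: each is an electrocyclic ring opening of a cyclobutenone to a vinylketene.

One group separates the two structures: the trimethylsilyl member carries a trimethylsilyl group on C2, and the chloro member carries a chlorine atom there. Everything else in the drawings is shared. Each starting molecule has a four-membered ring of the carbons C1, C2, C3 and C8. C3 is the carbonyl carbon, C8 bears a hydrogen and is double-bonded to C1, and C1 bears a trifluoromethyl group. C2 is the saturated ring carbon, joined to C1 and C3, and it holds a hydrogen and the varied group. In both reactions C3-C2 breaks, which opens the ring, and no bond forms between atoms that were apart. C3-C8 rises to a double bond, C1-C2 rises to a double bond, and C8-C1 drops to a single bond. The varied group sits directly on an atom that loses a bond: C2 is one end of the bond that breaks. The trifluoromethyl group sits next to that atom, on C1. Each product is an open chain: the ketene unit of C3 and C8 hangs on C1, and the alkene C1-C2 carries the trifluoromethyl group at C1 and the varied group and hydrogen at C2.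

The geometries come from the gas phase for both media; the kind of energy and the level stay the same throughout: electronic energy, at B3LYP-D3(BJ)/def2-SVP; for either member a barrier is the height above the reactant at its lowest located minimum; two barriers that lie 1.0 kcal/mol or less apart count as too close to call. In the gas phase the calculation gives 25.5 kcal/mol for the trimethylsilyl member and 22.2 kcal/mol for the chloro member; the chloro member's is the lower by 3.3 kcal/mol. In a conductor-like polarizable continuum model of toluene, the trimethylsilyl member has a barrier of 26.2 kcal/mol and the chloro member one of 23.0 kcal/mol: the chloro member has the lower one, by 3.2 kcal/mol. Set against the gas phase, the conductor-like model of toluene moves the trimethylsilyl member's barrier by +0.7 kcal/mol and the chloro member's by +0.8 kcal/mol; taken as the chloro member's barrier less the trimethylsilyl member's, the gap is -3.3 kcal/mol in the gas phase and -3.2 kcal/mol in the conductor-like model of toluene, a move of 0.1 kcal/mol. With 350 pairs of 307 reactions of this class counted, by size, the median move is 0.8 kcal/mol for a barrier and 0.2 kcal/mol for a gap, and eight gaps of ten move by 0.4 kcal/mol or less; counted over the 237 pairs whose gap is called in the gas phase: the same order in the conductor-like model of toluene in 224, the other order in none, too close to call in 13; this pair is among those counted. Where a further pair of the class comes in, take the gap in the gas phase as the estimate of the gap in the conductor-like model of toluene, usually to within 0.4 kcal/mol; a single barrier is another matter: its median move, 0.8 kcal/mol, is at least twice the gap's, 0.2 kcal/mol; the 0.4 kcal/mol comes from the spread of the gaps' moves and holds nothing of the error of the continuum model. This pair's own move of the gap, 0.1 kcal/mol, lies within the 0.4 kcal/mol of eight in ten; the order of the two holds, with the chloro member the lower in the gas phase as in the conductor-like model of toluene.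

How often such an estimate holds was counted on some computed cases of the class; for further cases it may hold less often.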